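A: On seeing `[H]/[N:2]=[CH:3]\C(O)[CH:9](N)[OH:1]` beside `N[C:9](C(O)[CH2:3][NH2:2])=[O:1]`, the forecaster thought of two hydrogens moving at once. It pictured H9 going from C9 to C3 as a hydride-like unit. It pictured the hydroxyl proton H1 going from O1 to N2.

B: The drawn structures say that much. C3-H9 and N2-H1 form, C9-H9 and O1-H1 break, and the reacting atoms close a ring of six atoms at the transition state. What did it make of the barrier?

A: The forecaster reasoned that the amino nitrogen and the oxygen on C9 should push H9 out. It expected the growing amide to help the departure. The forecaster argued that protonation at N2 would make C3 readier to accept H9. It also expected a strongly favourable reaction energy to reduce the barrier. Against that, the forecaster thought that passing H9 across the one-carbon linker would cost energy, and, mistakenly, that the imine would lose conjugation, though this imine is isolated and has none to lose.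

B: And the geometry?

A: The forecaster expected both bonds to the moving hydrogens to be moderately stretched. It guessed that the transition state would be central.

B: Then to the calculation, geometry before energy. Where is H9?

A: The optimised saddle point has a single imaginary frequency of 1336i cm-1. The bond that releases H9 starts from a C9-H9 distance of 1.12 Å at the reactant end of the path, and the saddle point shows a C9-H9 distance of 1.56 Å at the transition state. On that length, the forecast of 1.38 Å for C9-H9 is 0.18 Å shorter than the calculated value.

B: How close has the proton come to N2?

A: The same structure carries an N2-H1 distance of 1.76 Å, beside an O1-H1 distance of 1.03 Å. The forecast of 1.30 Å for N2-H1 is 0.46 Å shorter than the calculated value.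

B: Which atoms move in the imaginary mode?

A: C3-H9 makes up 49% of the stretching of the four forming and breaking bonds in the imaginary mode, and C9-H9 makes up 42% of the stretching of the four forming and breaking bonds in the imaginary mode.

B: I want bond orders next. How are they defined?

A: A word on definitions: the charges are IAO charges and the bond orders are of Wiberg's kind, in the IAO basis, at B3LYP-D3(BJ)/def2-SVP. For the H9 pair, C9-H9 has made 62% of its change in bond order at the transition state, and C3-H9 has made 52% of its change in bond order. For the H1 pair, O1-H1 has made 19% of its change in bond order, and N2-H1 has made 16% of its change in bond order.

B: What is the sequence along the path?

A: The path has a single stage. Within it, along the path O1-H1 lags behind C9-H9, and along the path C3-H9 changes before N2-H1.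

B: And over all four bonds?

A: On average the four forming and breaking bonds stand at 37% of their change in bond order at the transition state. Regarding the place of the saddle point, the blind forecast that the transition state would be central does not hold: this is an early transition state.

B: Now energies. State the convention.

A: Throughout, energies are given in electronic energy at M06-2X/def2-TZVP//B3LYP-D3(BJ)/def2-SVP in the gas phase, unless something else is named, and a barrier is counted from the minimum at the reactant end of the path. The calculation finds a reaction energy in electronic energy between the minima at the two ends of the path at M06-2X/def2-TZVP//B3LYP-D3(BJ)/def2-SVP in the gas phase that comes to -29.1 kcal/mol.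

B: How high is the climb?

A: Two other values come in beforehand: the geometry level yields a barrier of 54.4 kcal/mol in electronic energy above the minimum at the reactant end of the path at B3LYP-D3(BJ)/def2-SVP in the gas phase. A second single-point treatment has a barrier of 60.3 kcal/mol in electronic energy above the minimum at the reactant end of the path at ωB97M-V/def2-TZVP//B3LYP-D3(BJ)/def2-SVP in the gas phase. The reference value is a barrier of 60.5 kcal/mol in electronic energy above the minimum at the reactant end of the path at M06-2X/def2-TZVP//B3LYP-D3(BJ)/def2-SVP in the gas phase.

B: And against that number?

A: The blind forecast of 29.0 kcal/mol for the barrier in electronic energy above the minimum at the reactant end of the path at M06-2X/def2-TZVP//B3LYP-D3(BJ)/def2-SVP in the gas phase lies 31.5 kcal/mol under the calculated value.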